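Five atoms make up the ring of the transition state of `C[C:6](C)=[S+:8][O-:1].Fc1c(F)c(F)c([C:9]#[CH:3])c(F)c1F>>C[C:6]1(C)[S:8][O:1][C:9](c2c(F)c(F)c(F)c(F)c2F)=[CH:3]1`: C6, S8 and O1 on one side, C9 and C3 on the other. The left-hand structure holds a chain of three atoms. C6 carries two methyl groups and is drawn with a double bond to S8; S8 bears a formal positive charge and is bonded to O1, which bears a formal negative charge. The other reactant is a terminal alkyne: C3 carries a hydrogen, C9 carries a pentafluorophenyl ring, and a triple bond joins the two carbons. The drawn product says which end of the chain meets which carbon: C6 bonds to C3, the carbon with the hydrogen, and O1 bonds to C9, the carbon with the aryl ring. Two bonds form, C6-C3 and O1-C9. C6-S8 drops to a single bond, and C3-C9 is a double bond in the product. The product is a ring of five atoms, in the order C6, S8, O1, C9, C3, and it carries no formal charges. C6 now has four single bonds: two to methyl groups, one to S8 and one to C3. The one double bond of the ring lies between C9 and C3. The product holds every atom of both reactants, and the pentafluorophenyl ring and the two methyl groups are drawn unchanged on both sides. How high is the barrier to this ring closure?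

Each number in a solvent rests on single points at the gas-phase geometries, in electronic energy at B3LYP-D3(BJ)/def2-SVP, and is set against the gas phase; the barrier is counted from the complex of the two partners; up to 0.5 kcal/mol counts as about the same. The calculation finds a barrier of 22.4 kcal/mol in the gas phase. The hydrogen on C3 stays on C3 in the product. In acetonitrile the conductor-like model raises the barrier by 0.2 kcal/mol and SMD lowers it by 0.5 kcal/mol: both count as about the same as in the gas phase. In toluene the conductor-like model raises the barrier by 0.2 kcal/mol and SMD lowers it by 0.7 kcal/mol: the first counts as about the same as in the gas phase. The aryl ring stays on C9 in the product. In the conductor-like model the barrier comes out about the same in acetonitrile and in toluene: 0.0 kcal/mol apart. By charge is meant the IAO charge. The labelled atoms are C6, S8 and O1 of the chain and C9 and C3 of the alkyne, and at them C6-C3 and O1-C9 form, C6-S8 drops to a single bond and C3-C9, a triple bond on the left, is a double bond on the right. Signs aside, the labelled atoms bear 0.29 e less charge at the transition state than at the reactant end of the path. In every 100 steps computed alike whose labelled atoms bear over 0.10 e less charge, signs aside, at the transition state, acetonitrile in the conductor-like model lowers the barrier in 31, raises it in 33 and leaves it about the same in 36: this step belongs to the 36 with about the same barrier; in SMD acetonitrile leaves this step's barrier about the same. With the geometries unchanged, a better level, ωB97M-V/def2-TZVP, gives this step a gas-phase barrier of 30.1 kcal/mol.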